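`[N-:5]=[N+:1]=[O:9].CCO[CH:4]=[C:2](C)C>>CCO[C@H:4]1[O:9][N:1]=[N:5][C:2]1(C)C`

`[N-:5]=[N+:1]=[O:9].COC[CH:4]=[C:2](C)C>>COC[C@@H:4]1[O:9][N:1]=[N:5][C:2]1(C)C`

One class holds both reactions shown: taken from left to right as drawn, either one is a 1,3-dipolar cycloaddition of nitrous oxide to an alkene.

The single change between the two structures is the group on C4: an ethoxy group in the ethoxy member, a methoxymethyl group in the methoxymethyl member. On the left-hand side of each reaction stand two separate molecules, nitrous oxide and an alkene with C4 doubly bonded to C2, and C2 carrying two methyl groups. Nitrous oxide is drawn as the chain N5, N1, O9, with a formal negative charge on N5 and a formal positive charge on N1. On the right-hand side stands one molecule, a ring of five atoms running C4, O9, N1, N5, C2, with no formal charges. The bonds that the right-hand side has and the left-hand side lacks are O9-C4 and N5-C2. C4-C2 drops to a single bond, and O9-N1 drops to a single bond. C4 is one of the atoms whose bonds change, and the varied group sits on it on both sides of each reaction. In the ethoxy member the oxygen of the group is bonded directly to C4. In the methoxymethyl member a methylene carbon is bonded to C4, and the oxygen of the group is attached to that carbon, one atom away from C4. On the right-hand side of the ethoxy member C4 carries two oxygen atoms, O9 and that of the group; in the methoxymethyl member it carries O9 alone.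

A reaction energy is, for both members, the difference between the separate, relaxed molecules of the two sides, left-hand side subtracted from right-hand side; lower means further towards the negative; at 1.0 kcal/mol or less apart, two reaction energies are too close to call; structures are not part of the comparison: reactants and products are the gas-phase ones in both media; neither the kind of energy nor the level changes: each number is an electronic reaction energy at B3LYP-D3(BJ)/def2-SVP.

In the gas phase, -12.9 kcal/mol is computed as the reaction energy of the ethoxy member, -10.6 kcal/mol as that of the methoxymethyl member; the ethoxy member's reaction energy is the lower of the two, by 2.3 kcal/mol.

In a conductor-like polarizable continuum model of toluene the reaction energy of the ethoxy member is -13.6 kcal/mol and that of the methoxymethyl member -11.3 kcal/mol, so that the ethoxy member lies 2.3 kcal/mol lower.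

Subtracting the ethoxy member's reaction energy from the methoxymethyl member's gives the energy of a formal exchange: the methoxymethyl member's reaction forwards, the ethoxy member's backwards.

Between the gas phase and the conductor-like model of toluene the shifts in reaction energy are -0.7 kcal/mol for the ethoxy member, -0.7 kcal/mol for the methoxymethyl member: the difference stays at +2.3 kcal/mol, the same to the tenth.

For this class the count runs over 242 pairs, which draw on 211 reactions: signs aside, the median is 1.0 kcal/mol for a reaction energy's shift and 0.3 kcal/mol for a difference's change, and 0.6 kcal/mol bounds the change in eight pairs out of ten; for the 177 pairs that can be ranked in the gas phase, the ranking in the conductor-like model of toluene is the same in 166, reversed in none and too close to call in 11; this pair is one of the pairs counted for the class.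

Given a further pair from this class, take the difference in the conductor-like model of toluene to be its value in the gas phase: within 0.6 kcal/mol of that value eight times out of ten; of the 177 ranked pairs the ranking survives in 166; one reaction energy alone shifts by 1.0 kcal/mol in the median, at least double the 0.3 kcal/mol of a difference; the 0.6 kcal/mol reflects how the differences scatter, not how accurate the continuum model is.

In this pair the difference is the same to the tenth at both settings, within the rule's 0.6 kcal/mol; and the ethoxy member keeps the lower reaction energy from the gas phase to the conductor-like model of toluene.

How often such an estimate holds was counted on some computed cases of the class; for further cases it may hold less often.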